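In `C/[N:8]=[CH:9]/[C:3](C1CC1)=[N+:7]=[N-:5]>>C[n:8]1[cH:9][c:3](C2CC2)[n:7][n:5]1`, which bonds are new on the product side, which are gone, and what sits at the reacting atoms?

N8 carries a methyl group and is double-bonded to C9, which bears one hydrogen and is joined to C3; C3 carries a cyclopropyl group and is the carbon of the diazo unit. As drawn, from left to right, this step is a ring closure of an alpha-diazoimine to a 1,2,3-triazole. In the open-chain reactant `C/[N:8]=[CH:9]/[C:3](=[N+:7]=[N-:5])C1CC1`, C3 is double-bonded to N7 and N7 to the terminal N5, with a formal positive charge on N7 and a formal negative charge on N5. The product `C[n:8]1[cH:9][c:3](C2CC2)[n:7][n:5]1` is a neutral triazole, a five-membered ring that runs N8, C9, C3, N7, N5. The one new bond is N8-N5, which closes this ring, and no bond is gone. N8-C9 and C3-N7 drop to single bonds, and C9-C3 rises to a double bond. On the product side, N8 is bonded to the methyl carbon, C9 and N5.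

The energies are electronic, in the gas phase; each reaction energy is taken between the reactant and the product, each at its lowest located minimum; the geometries come from B3LYP-D3(BJ)/def2-SVP and stay the same at both levels. From B3LYP-D3(BJ)/def2-SVP to B3LYP-D3(BJ)/def2-TZVP this step's reaction energy goes from -24.8 kcal/mol to -22.1 kcal/mol: the reaction energy shifts by +2.7 kcal/mol. Over 92 counted steps of this class, the median shift is +2.3 kcal/mol, with eight of ten between +1.9 kcal/mol and +2.8 kcal/mol; among those counted, this step lies inside that span. For a further step in this class, the class's rule gives that step's reaction energy at B3LYP-D3(BJ)/def2-TZVP as the one at B3LYP-D3(BJ)/def2-SVP plus 2.3 kcal/mol, allowing 0.5 kcal/mol, that span's farthest reach from its median; that margin is on the change of level alone. For this step the rule yields -24.8 kcal/mol plus 2.3 kcal/mol, that is -22.5 kcal/mol; the value computed at B3LYP-D3(BJ)/def2-TZVP is -22.1 kcal/mol, a gap of 0.4 kcal/mol, inside the margin.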